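What could a forecaster know before any calculation? It had the two structures, the bonds that change, the level, the medium and the question asked, and it had no number at all. The reaction as drawn is `C[C:3]1=[CH:6]CC[CH:1]=[CH:8]1.COC(=O)[C:7]#[C:2]C(F)(F)F>>COC(=O)[C:7]1=[C:2](C(F)(F)F)[C@@H:6]2CC[C@H:1]1[CH:8]=[C:3]2C`. As drawn, from left to right, this step is a Diels-Alder reaction with an alkyne as the dienophile. Turning an acyl group about its bond to the alkyne carbon can give more than one saddle point, and only one of them is given here, so its barrier is not shown to be the lowest; in a check of twelve reactions of ester and ketone alkynes (b3lyp-d3bj with def2-svp, three starts each, one group turned) two or three were found, the next about as high as the lowest on ten. Partner A is `C[C:3]1=[CH:6]CC[CH:1]=[CH:8]1`, which bears C1, C3, C6 and C8, and partner B is `COC(=O)[C:7]#[C:2]C(F)(F)F`, which bears C2 and C7.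

What can be read off the drawing? The ring of partner A has six atoms, and its two double bonds are C6-C3 and C8-C1, joined through C3-C8. The methyl group stands on C3, next to C6. On partner B the ester group stands on C7 and the trifluoromethyl group on C2. Two bonds must form, C6-C2 and C1-C7. C3-C8 rises to a double bond, while C6-C3 and C8-C1 each drop to a single bond. The triple bond C2-C7 is drawn as a double bond in the product.

What should a forecaster make of that? The forecaster reasoned that both groups on partner B would withdraw electron density and make that molecule a good acceptor for partner A. The forecaster argued that the methyl group on C3 would make C6 the more nucleophilic end of partner A. It reasoned that C2 would carry the larger coefficient in the accepting orbital. The forecaster concluded that C6-C2 would be the more advanced contact and that C1-C7 would trail it somewhat. It expected contact between the methyl and trifluoromethyl groups to keep the two distances fairly close. The forecaster reasoned that a ring-held partner A and a rigid, linear partner B would lose much entropy on meeting. It expected that loss to add to the electronic barrier in free energy. The transition state should sit near the middle of the path.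

What stands between the two sides? The calculation locates a saddle point with a single imaginary frequency of 345i cm-1, and the path runs in one stage.

How long is the contact between C6 and C2 there? The optimised structure has C6-C2 measuring 2.07 Å at the transition state. The forecast of 2.22 Å for C6-C2 was 0.15 Å too long, which counts as a hit.

And the contact between C1 and C7? The saddle point has C1-C7 measuring 2.62 Å. The forecast of 2.32 Å for C1-C7 was 0.30 Å too short.

What is the yardstick for these two distances? The computed path ends with C6-C2 measuring 1.52 Å at the product end of the path and C1-C7 measuring 1.52 Å.

Distances say where the atoms stand, but what of the bonding itself? For what comes next, by bond order is meant the Wiberg bond order in the IAO basis, by charge the IAO charge, at B3LYP-D3(BJ)/def2-SVP. The saddle point carries a bond order of 0.39 for C6-C2 at the transition state and a bond order of 0.16 for C1-C7. Within the ring of partner A it has a bond order of 1.27 for C3-C8, a bond order of 1.41 for C6-C3 and a bond order of 1.62 for C8-C1. On partner B it has a bond order of 2.34 for C2-C7.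

How far have the new bonds come along their own change? C6-C2 stands at 39% of its change in bond order, and C1-C7 stands at 16% of its change in bond order. On average the two forming bonds stand at 28% of their change in bond order. The blind forecast that the transition state would be central does not hold: the saddle point is early.

Which contact moves in the passage over the saddle point? C6-C2 makes up 81% of the stretching of the two forming bonds in the imaginary mode, and C1-C7 makes up 19% of the stretching of the two forming bonds in the imaginary mode. In terms of sequence, along the path C6-C2 changes before C1-C7.

Has charge moved between the molecules by this point? Partner A has given up 0.27 e of charge at the transition state, and partner B has taken up 0.27 e of charge at the transition state. The frontier orbitals of the separate molecules give a pair of gaps to set beside that: the gap from the HOMO of partner A to the LUMO of partner B at B3LYP-D3(BJ)/def2-SVP, 3.6 eV, is smaller than the gap from the HOMO of partner B to the LUMO of partner A at B3LYP-D3(BJ)/def2-SVP, 7.8 eV.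

That leaves the energies, and unless something else is named, barriers are counted from the separated molecules and given in free energy (low modes after Grimme, 1 atm), in the gas phase, at ωB97M-V/def2-TZVP//B3LYP-D3(BJ)/def2-SVP. Between the two ends of the step stands a reaction energy of -43.6 kcal/mol at ωB97M-V/def2-TZVP//B3LYP-D3(BJ)/def2-SVP in the gas phase, in free energy (low modes after Grimme, 1 atm), between the separate, relaxed molecules of the two sides.

How high is the pass on the way there? The calculation gives a barrier of 26.9 kcal/mol at ωB97M-V/def2-TZVP//B3LYP-D3(BJ)/def2-SVP in the gas phase, in free energy (low modes after Grimme, 1 atm), above the separated molecules. The blind forecast of 24.0 kcal/mol for the barrier in free energy (low modes after Grimme, 1 atm) above the separated molecules at ωB97M-V/def2-TZVP//B3LYP-D3(BJ)/def2-SVP in the gas phase was 2.9 kcal/mol too low.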